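In `C[C:1]#[N+:9][S-:6].C[C:5](C)=[N:8]CC#N>>C[C:1]1=[N:9][S:6][N:8](CC#N)[C:5]1(C)C`, a methyl group sits on C1, which is triply bonded to N9, and N9 carries S6 at the end of the chain. In the other molecule, C5 bears two methyl groups and is doubly bonded to N8, and N8 bears a cyanomethyl group, whose cyano end stays outside the reaction. Partner A is `C[C:1]#[N+:9][S-:6]`, which bears C1, S6 and N9, and partner B is `C[C:5](C)=[N:8]CC#N`, which bears C5 and N8. As drawn, from left to right, this step is a 1,3-dipolar cycloaddition of a nitrile sulfide to an imine. This way round is computed here as a rival to the other one; whether partners of these two kinds take it in an experiment is not said here. The product `C[C:1]1=[N:9][S:6][N:8](CC#N)[C:5]1(C)C` holds a five-membered ring. C1-C5 and S6-N8 are the two new bonds. C5-N8 drops to a single bond, and C1-N9, drawn triple in the reactant, is drawn double in the product.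

How far have the new bonds come at the saddle point, which partner gives up electrons, and what does it cost to bend each partner into shape? The optimised saddle point has 2.10 Å for C1-C5 and 2.52 Å for S6-N8 at the transition state. The ring closes with C1-C5 at 1.55 Å at the product end of the path and S6-N8 at 1.76 Å. The vibrational analysis of the saddle point finds a single imaginary frequency of 408i cm-1, and C1-C5 makes up 84% of the stretching of the two forming bonds in the imaginary mode. In the calculation, the path runs in one stage. Now the bond orders. Bond orders are Wiberg bond orders in the IAO basis and charges are IAO charges, at B3LYP-D3(BJ)/def2-SVP. The saddle point carries a C1-C5 bond order of 0.38 at the transition state and an S6-N8 bond order of 0.30. The two drawn multiple bonds show a C1-N9 bond order of 2.07 and a C5-N8 bond order of 1.49. The two forming bonds have made 36% of their change in bond order on average, and this is an early transition state.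

In which direction does charge travel between the partners? Partner A has given up 0.12 e of charge at the transition state, and partner B has taken up 0.12 e of charge at the transition state. At the sulfur end of partner A, the charge runs from -0.15 e on S6 at the reactant end of the path to 0.15 e on S6 at the transition state. For the frontier orbitals, the gap from the HOMO of partner B to the LUMO of partner A at B3LYP-D3(BJ)/def2-SVP, 6.9 eV, is larger than the gap from the HOMO of partner A to the LUMO of partner B at B3LYP-D3(BJ)/def2-SVP, 5.1 eV.

How high is the climb? Barriers are counted from the complex of the two partners; unless something else is named they are given in electronic energy, in the gas phase, at PBE0-D3(BJ)/def2-SVP//B3LYP-D3(BJ)/def2-SVP. The calculation gives a 20.6 kcal/mol barrier in electronic energy above the complex of the two partners at PBE0-D3(BJ)/def2-SVP//B3LYP-D3(BJ)/def2-SVP in the gas phase. What does bending each partner cost? The electronic distortion energy of partner B at B3LYP-D3(BJ)/def2-SVP in the gas phase, 12.3 kcal/mol, is smaller than that of partner A, 22.3 kcal/mol. Split into its parts, the 22.3 kcal/mol of electronic energy to distort partner A, the 12.3 kcal/mol of electronic energy to distort partner B and the electronic interaction energy of -22.6 kcal/mol between them add up to the barrier of 12.0 kcal/mol in electronic energy above the separated molecules at B3LYP-D3(BJ)/def2-SVP in the gas phase. Does a continuum of acetonitrile alter the height? Going from the gas phase to the SMD (solvation model based on density) continuum model of acetonitrile at B3LYP-D3(BJ)/def2-SVP, in electronic energy, raises the barrier, counted from the separated molecules, by 6.5 kcal/mol. Where does the step end? Past the saddle point the path reaches the product, with a reaction energy in electronic energy between the minima at the two ends of the path at PBE0-D3(BJ)/def2-SVP//B3LYP-D3(BJ)/def2-SVP in the gas phase that comes to -24.7 kcal/mol.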